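Which bonds have to be made, and which have to be broken, in `[CH3:7][OH:6].C/[N:3]=[CH:1]/c1ccc(F)cc1>>[CH2:7]=[O:6].C[NH:3][CH2:1]c1ccc(F)cc1`? As drawn, from left to right, this step is an uncatalysed transfer of two hydrogens from an alcohol to an imine. Take the two molecules on the left in turn, and keep your eye on the labels.

What do you see in methanol? C7 bears three hydrogens; call one of them H7. C7 is also singly bonded to O6, and O6 bears H6. Those two named hydrogens are the ones to follow; the other two on C7 stay in place.

What do you see in the imine? C1 and N3 are joined by a double bond. N3 bears a methyl group. C1 bears one hydrogen and a benzene ring, a ring of six carbons, and the fluorine stands on the ring carbon opposite the one attached to C1. The methyl group, the ring and the fluorine appear unchanged on the right side of the equation.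

Now read the changes off the labels. Where does H7 end up? On C1: H7-C7 breaks and H7-C1 forms. And H6? On N3: O6-H6 breaks and H6-N3 forms. You can count two bonds formed and two broken, with carbon passing its hydrogen to carbon and oxygen passing its hydrogen to nitrogen. Two further bonds change their order: C7-O6 rises to a double bond, and C1-N3 drops to a single bond.

What is new on the right? You now have formaldehyde, with its carbon-oxygen double bond, and a secondary amine, whose nitrogen bears a hydrogen and whose benzylic carbon bears two.

Both barriers count from the separated molecules, at B3LYP-D3(BJ)/def2-SVP, with geometries and harmonic frequencies of that level, as ideal gases at 298.15 K and 1 atm each; in this class two molecules meet at the saddle point. Added here are the changes in zero-point energy and thermal enthalpy and the entropy term, which is minus the temperature times the change in entropy. A correction of +9.9 kcal/mol leads from 21.4 kcal/mol in electronic energy to 31.3 kcal/mol in free energy. Two molecules become one unit at the saddle point, so free motion turns into vibration: the entropy term alone comes to +12.2 kcal/mol. 76 reactions counted for the class: a median correction of +10.6 kcal/mol, four in five between +10.0 kcal/mol and +12.3 kcal/mol; here it lies under that range. A margin of 1.7 kcal/mol around the electronic barrier plus 10.6 kcal/mol took in at least four in five of these reactions: keep it for a further reaction. Here: 32.0 kcal/mol by the sum, 31.3 kcal/mol by the calculation: 0.7 kcal/mol apart, inside the margin; the margin is the longer of that range's two sides from the median, so a reaction beyond the end nearer the median can still lie inside it. This step's electronic barrier is better taken from ωB97M-V/def2-TZVP, which on the same geometries gives 31.5 kcal/mol.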